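We start at the reactant end of the path, where every bond still stands as drawn on the left of the reaction: `C[CH:7]=[N+:3]=[N-:9].COC[C:6]#[C:8]C>>COC[C:6]1=[C:8](C)[C@H:7](C)[N:3]=[N:9]1`.

As drawn, from left to right, this step is a 1,3-dipolar cycloaddition of a diazo compound to an alkyne.

Let us take the two molecules in turn. The diazo compound is `C[CH:7]=[N+:3]=[N-:9]`: C7 carries one hydrogen and a methyl group, N3 is the central nitrogen with the formal positive charge, and N9 is the terminal nitrogen with the formal negative charge. The alkyne is `COC[C:6]#[C:8]C`: its triple bond runs between C6 and C8, C6 carries the methoxymethyl group, and C8 carries a methyl group.

On the right of the reaction stands `COC[C:6]1=[C:8](C)[C@H:7](C)[N:3]=[N:9]1`, a ring of five atoms: C6, C8, C7, N3 and N9. Two bonds form, and we can read them straight off the drawing. C7-C8 is a new bond, joining the carbon of the diazo compound to the methyl-bearing end of the alkyne. N9-C6 is a new bond, joining the terminal nitrogen to the other end of the alkyne. C7-N3 drops to a single bond. C8-C6 is drawn as a double bond inside the ring, and C7 keeps its hydrogen and its methyl group.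

That much the drawing gives us. What it leaves open is the energy along the way and the place of the transition state on it. We fix our terms now. Energies are given in electronic energy at B3LYP-D3(BJ)/def2-SVP in the gas phase, unless something else is named, and a barrier is counted from the complex of the two partners. Likewise, by bond order is meant the Wiberg bond order in the IAO basis, by charge the IAO charge.

We walk along the path with our eyes on C7 and C8, and on N9 and C6: once 25% of the stretch of the path in which the bonds change lies behind, the electronic energy at B3LYP-D3(BJ)/def2-SVP in the gas phase has come to 16.3 kcal/mol above the complex of the two partners; C7-C8 measures 2.34 Å (bond order 0.23), N9-C6 measures 2.39 Å (0.18).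

Where does the transition state lie? The transition state lies at 30% of the stretch of the path in which the bonds change.

How high is it? The calculation gives a 16.7 kcal/mol barrier above the complex of the two partners, in electronic energy at B3LYP-D3(BJ)/def2-SVP in the gas phase. Right beside it stands an 18.5 kcal/mol barrier above the complex of the two partners, in electronic energy at ωB97M-V/def2-TZVP//B3LYP-D3(BJ)/def2-SVP in the gas phase.

How far have the two forming bonds come at the transition state? The two forming bonds have made 25% of their change in bond order at the transition state, on average: by that measure (under 40% early, over 60% late) it is early; where it lies on the way, in per cent of the stretch, is another measure. Along the path the bonds change in one stage.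

Now we look again at C7 and C8, and at N9 and C6: once 77% of the stretch of the path in which the bonds change lies behind, the electronic energy at B3LYP-D3(BJ)/def2-SVP in the gas phase has come to 17.6 kcal/mol below the complex of the two partners; C7-C8 measures 1.65 Å (bond order 0.90), N9-C6 measures 1.86 Å (0.77).

The path goes on beyond the point at 77% of that stretch: the energy there is still 34.3 kcal/mol above the minimum at the product end of the path. For the whole step the calculation gives a -51.9 kcal/mol reaction energy between the minima at the two ends of the path, in electronic energy at B3LYP-D3(BJ)/def2-SVP in the gas phase.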